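At the reactant end of the path, before any bond has started to change, there are two molecules, and the reaction as drawn runs `CC[C:8]#[N+:7][O-:1].COC(=O)[C:9]#[C:3]C(F)(F)F>>CC[c:8]1[n:7][o:1][c:9](C(=O)OC)[c:3]1C(F)(F)F`.

As drawn, from left to right, this step is a 1,3-dipolar cycloaddition of a nitrile oxide to an alkyne.

What is the first molecule? It is the nitrile oxide `CC[C:8]#[N+:7][O-:1]`. Its reacting part is a row of three atoms: C8, N7 and O1. C8 and N7 are joined by a triple bond, and N7 is joined to O1 by a single bond. N7 carries a formal positive charge and O1 a formal negative charge. C8 bears an ethyl group, and O1 stands at the open end of the row.

What is the second molecule? It is the alkyne `COC(=O)[C:9]#[C:3]C(F)(F)F`, in which C9 and C3 are joined by a triple bond. C9 bears a methyl ester group, attached through its carbonyl carbon. C3 bears a trifluoromethyl group, whose three fluorine atoms stand on the carbon attached to C3. Each alkyne carbon carries a substituent, so neither carries a hydrogen.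

Which atoms meet? The product answers by its connections. C8 is joined to C3, and O1 is joined to C9. Two bonds form, then: C8-C3 and O1-C9. The carbon with the ethyl group meets the carbon with the trifluoromethyl group, and the oxygen meets the carbon with the ester group.

What becomes of the bonds already present? No bond breaks. N7-O1, C8-N7 and C3-C9 all remain in the product as bonds of its ring. C8-N7 and C3-C9 are triple bonds in the reactants. Neither N7 nor O1 carries a formal charge in the product.

What does the product look like? It has a five-membered ring, which runs O1, N7, C8, C3, C9 and back to O1. The ethyl group stands on C8, the trifluoromethyl group on C3 and the ester group on C9. N7 and O1 bear no substituent. C3 stands between C8 and C9, so the trifluoromethyl group has a substituted ring carbon on either side.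

What lies between the two ends of the path? There is a saddle point, and there the reacting atoms form a ring of five atoms.

Energies are electronic, at B3LYP-D3(BJ)/def2-SVP in the gas phase, counted from the complex of the two partners; how far a bond has come means the share made of its change in Wiberg bond order between the path's two ends. This step's barrier is 12.1 kcal/mol and its reaction energy -78.0 kcal/mol. At the saddle point C8-C3 measures 2.22 Å (bond order 0.27) and O1-C9 measures 2.33 Å (bond order 0.19).

19%: so far, on the mean, the two forming bonds have come at the saddle point; over 118 steps of the class, computed alike, the median is 18%, and the middle eight tenths run from 16% to 20%: this step lies at the upper edge of that span, within a point of its end. These steps split at their median reaction energy, -76.2 kcal/mol: the more downhill half has its saddle points at a median of 17%, the other half at 19%: in this class the bonds have come less far at the saddle points of the more downhill steps; this step is of the more downhill half. Over 87 classes computed alike the classes' saddle points lie at a median of 27% in the most downhill third of the classes, by their median reaction energies (-107.9 kcal/mol to -31.5 kcal/mol), of 39% in the middle third and of 51% in the third at the uphill end (-9.5 kcal/mol to +39.7 kcal/mol); this step's class, at -76.2 kcal/mol, stands in the first third; for related steps textbooks know this direction, the more downhill the earlier the saddle point, as the Hammond postulate. Eight of ten or more of the steps of this step's class keep within 2 points of its median; allow for as much on a next step of the class; less far the more downhill that next step is.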